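The forecaster could see the two drawn structures, the list of bonds that change, and the method and medium asked about. It saw no distance, no bond order and no energy from the calculation. The reactant `C#[C:8][C:3](C)(C[CH:6]=[O:5])[NH2:1]` carries an amino group, a methyl group and an ethynyl group on C3, and a methylene group links C3 to the aldehyde carbon C6. In the product `[H]/[N:1]=[C:3](\C)C[CH:6]([OH:5])[C:8]#C` the ethynyl group stands on C6, which now bears a hydroxyl group, and C3 is an imine carbon. Four bonds are therefore made or unmade: C6-C8 forms, O5-H1 forms, C3-C8 breaks and N1-H1 breaks. The atoms N1, H1, O5, C6, C8 and C3 close a ring of six atoms at the transition state.

The forecaster reasoned that a linear alkynyl carbon is a poor bridging group between two carbons. It expected stretched partial bonds on both sides of C8, and the new carbon-carbon contact should accordingly be long at the saddle point. The forecaster thought that the proton transfer from nitrogen to oxygen would be the easier component. It expected the proton to stand roughly midway, with an oxygen-hydrogen separation somewhat above that of a normal bond. The forecaster argued that the amino group would push electron density toward the breaking bond, and that protonation of the oxygen would make C6 readier to accept the incoming carbon. The forecaster concluded that such help would offset only part of the cost of cleaving a carbon-carbon bond in a cyclic arrangement, and it expected a high barrier. The forecaster judged that trading an aldehyde and an amine for an imine and an alcohol would leave the energy close to balanced. The saddle point should then lie near the middle of the path.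

The calculated geometry of the saddle point has C6-C8 at 2.06 Å and O5-H1 at 1.73 Å and C3-C8 at 2.33 Å and N1-H1 at 1.05 Å at the transition state. For comparison, the starting structure shows a C3-C8 distance of 1.48 Å at the reactant end of the path and an N1-H1 distance of 1.02 Å. The calculation gives a single imaginary frequency of 428i cm-1 for the motion across the saddle point, and within that motion C6-C8 makes up 43% of the stretching of the four forming and breaking bonds in the imaginary mode, while N1-H1 makes up 1% of the stretching of the four forming and breaking bonds in the imaginary mode. To follow the bonding, bond orders are Wiberg bond orders in the IAO basis and charges are IAO charges, at B3LYP-D3(BJ)/def2-SVP. By that count C3-C8 has made 80% of its change in bond order at the transition state, and C6-C8 has made 42% of its change in bond order. The two bonds to the proton come next in the count: N1-H1 has made 16% of its change in bond order, and O5-H1 has made 13% of its change in bond order. As for the sequence, along the path C6-C8 lags behind C3-C8, and along the path O5-H1 lags behind C6-C8. The calculation finds that the path has a single stage. The migrating carbon appears as C8 with a charge of -0.06 e at the reactant end of the path and as C8 with a charge of -0.31 e at the transition state.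

For the energies, barriers are counted from the minimum at the reactant end of the path; unless something else is named they are given in electronic energy, in the gas phase, at ωB97M-V/def2-TZVP//B3LYP-D3(BJ)/def2-SVP. The calculation gives a barrier of 52.9 kcal/mol in electronic energy above the minimum at the reactant end of the path at ωB97M-V/def2-TZVP//B3LYP-D3(BJ)/def2-SVP in the gas phase. The two ends of the path are separated by a reaction energy of 1.9 kcal/mol in electronic energy between the minima at the two ends of the path at ωB97M-V/def2-TZVP//B3LYP-D3(BJ)/def2-SVP in the gas phase.

On the barrier: the blind forecast of 50.0 kcal/mol for the barrier in electronic energy above the minimum at the reactant end of the path at ωB97M-V/def2-TZVP//B3LYP-D3(BJ)/def2-SVP in the gas phase came out 2.9 kcal/mol too low. On the new carbon-carbon contact: the blind forecast of 2.20 Å for C6-C8 at the transition state came out 0.14 Å too long, which counts as a hit. On the proton and the oxygen: the forecast of 1.25 Å for O5-H1 came out 0.48 Å too short. On the place of the saddle point along the path: the blind forecast that the transition state would be central does not hold: this is an early transition state.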